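`c1coc(/[CH:2]=[CH:6]/[CH:1]=[CH2:8])c1.O=C[CH:4]=[CH2:3]>>O=C[C@H:4]1[CH2:8][CH:1]=[CH:6][C@@H:2](c2ccco2)[CH2:3]1`

`FC(F)(F)/[CH:2]=[CH:6]/[CH:1]=[CH2:8].O=C[CH:4]=[CH2:3]>>O=C[C@H:4]1[CH2:8][CH:1]=[CH:6][C@@H:2](C(F)(F)F)[CH2:3]1`

As drawn, from left to right, either reaction is a Diels-Alder reaction.

What stays the same in both reactions is the dienophile, propenal, with its formyl group on C4 and its double bond C4-C3 ending in the methylene carbon C3. The four-carbon chain of the diene is also common to both: the double bonds C8-C1 and C6-C2 are joined through the single bond C1-C6, and C8 is a methylene end. In the 2-furyl member and in the trifluoromethyl member alike, C8-C4 and C2-C3 form as new bonds. No bond breaks outright. C4-C3, C8-C1 and C6-C2 each drop to a single bond, and C1-C6 rises to a double bond. The one group that is changed is the substituent on C2, the far end of the diene from the methylene carbon C8. The 2-furyl member carries a furan ring there, and the trifluoromethyl member a carbon bearing three fluorine atoms. Either group therefore sits directly on an atom that gains a bond. Each product is a cyclohexene with its ring double bond at C1-C6, the formyl group on C4 and the changed group on C2, so only C3 separates these two substituted ring carbons.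

A gap is called only where it is larger than 1.0 kcal/mol; the level and the medium stay the same throughout: B3LYP-D3(BJ)/def2-SVP, in the gas phase; the geometries come from B3LYP-D3(BJ)/def2-SVP for both kinds of energy, the harmonic frequencies from the same level; both members' barriers are counted from the separated molecules; for the free energies every molecule counts as an ideal gas at 1 atm and 298.15 K; at the saddle point the two molecules move as one: of two molecules' translation and rotation only one molecule's is left, and the free energy counts that loss where the electronic energy does not.

For the 2-furyl member the barrier in electronic energy is 12.6 kcal/mol, for the trifluoromethyl member it is 9.6 kcal/mol; the gap is 3.0 kcal/mol, and the lower barrier is the trifluoromethyl member's.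

In free energy one finds a barrier of 27.7 kcal/mol for the 2-furyl member and of 25.1 kcal/mol for the trifluoromethyl member: the trifluoromethyl member has the lower barrier, by 2.6 kcal/mol.

The barriers move by +15.1 kcal/mol for the 2-furyl member and by +15.5 kcal/mol for the trifluoromethyl member between electronic energy and free energy: the gap (the trifluoromethyl member's barrier less the 2-furyl member's) goes from -3.0 kcal/mol to -2.6 kcal/mol and so moves by 0.4 kcal/mol.

Among 3,505 counted pairs that 3,749 reactions of the class form, barriers move by 15.0 kcal/mol in the median, gaps by 0.3 kcal/mol, each taken without its sign; in eight of ten pairs the gap moves by 0.7 kcal/mol at most; the order that is called in electronic energy, in 2,051 pairs, stands in free energy in 1,832, is turned round in 1 and is too close to call in 218; this pair is among those counted.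

Should a further pair of this class come up, the gap in free energy is usually found within 0.7 kcal/mol of the gap in electronic energy; a single barrier is another matter: its median move, 15.0 kcal/mol, is at least twice the gap's, 0.3 kcal/mol; how true the harmonic treatment is lies outside these numbers.

This pair's own move of the gap, 0.4 kcal/mol, lies within the 0.7 kcal/mol that covers eight cases of ten; the order of the two holds, with the trifluoromethyl member the lower in electronic energy as in free energy.

How often such an estimate holds was counted on some computed cases of the class; for further cases it may hold less often.

Outside that comparison, on the same geometries, the more reliable ωB97M-V/def2-TZVP gives electronic barriers of 18.1 kcal/mol for the 2-furyl member and 17.0 kcal/mol for the trifluoromethyl member. In free energy, by the same corrections as above, they become 33.2 kcal/mol for the 2-furyl member and 32.5 kcal/mol for the trifluoromethyl member, so there the two barriers are too close to rank.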